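The forecaster's first thought goes to the lactone bridge in this step: `CC(=O)O[C@H]1C[C@H:6]2[C:1](=O)[O:9][C@@H:8]1[CH:7]=[CH:2]2>>O=[C:1]=[O:9].CC(=O)O[C@H]1C[CH:6]=[CH:2][CH:7]=[CH:8]1`.

The step drawn here, read from left to right, is a retro-Diels-Alder loss of carbon dioxide from the bicyclic adduct of a 2-pyrone and an alkene.

Which bonds have to change? The reactant `CC(=O)O[C@H]1C[C@@H:6]2[CH:2]=[CH:7][C@H:8]1[O:9][C:1]2=O` is a bicycle. Three bridges of two atoms each join C6 and C8: the alkene carbons C2 and C7, the lactone unit C1 and O9, and a pair of saturated ring carbons, one of which bears the acetoxy group. C1 carries the carbonyl oxygen and is joined to C6 and O9, and O9 is joined to C8. Two bonds break, C6-C1 and C8-O9. C1 and O9 leave with the carbonyl oxygen as carbon dioxide, `O=[C:1]=[O:9]`, and O9-C1 rises to a double bond. What stays behind is the six-membered ring `CC(=O)O[C@@H]1[CH:8]=[CH:7][CH:2]=[CH:6]C1`. In that ring C6-C2 rises to a double bond and C7-C8 rises to a double bond, while C2-C7 drops to a single bond.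

What should the step cost? The forecaster reasoned that the stable lactone must be partly unbonded before the cyclic transition state gives back its stabilization. The forecaster judged that this cost would set the barrier. It guessed a value for the barrier from that reasoning.

How should the two breaking bonds differ? From the structures one would expect them to be unequal. C1 would go from a carbonyl carbon to the linear carbon of carbon dioxide, and C6 would go from a saturated carbon to an alkene terminus. The forecaster reasoned that oxygen lone pairs would keep a bonding interaction over a longer range. It argued that the carbon-carbon bond would be the weaker one toward cleavage here. Both bonds were expected to stretch past their equilibrium values. The forecaster expected C6-C1 to be the longer of the two at the transition state. C8-O9 should stretch less, and it guessed a length for each.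

Where on the path should the saddle point lie? The forecaster reasoned that the release of a very stable linear molecule and the gain of conjugation would make the step strongly exothermic. That pull should bring the transition state toward the middle of the path rather than late. The forecaster concluded that the transition state would be central.

Now the structures of the path, beginning with the carbon-carbon bond of the bridge. The calculation begins with C6-C1 measuring 1.53 Å at the reactant end of the path and arrives at C6-C1 measuring 1.81 Å at the transition state. The forecast of 2.30 Å for C6-C1 came out 0.49 Å too long.

For the lactone bond the optimised structures have C8-O9 measuring 1.45 Å at the reactant end of the path and then C8-O9 measuring 2.18 Å at the transition state. The forecast of 2.05 Å for C8-O9 came out 0.13 Å too short, which counts as a hit. The guess that C6-C1 would be the longer of the two does not hold: C8-O9 is longer and has stretched more.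

How high is the climb to that saddle point? Here unless something else is named, an energy here is an electronic energy at ωB97M-V/def2-TZVP on geometries from B3LYP-D3(BJ)/def2-SVP in the gas phase and a barrier is counted from the reactant at its lowest located minimum. In the calculation, the barrier in electronic energy above the reactant at its lowest located minimum in the gas phase, always with the saddle point and the minima on both sides as optimised at B3LYP-D3(BJ)/def2-SVP, comes to 33.1 kcal/mol at B3LYP-D3(BJ)/def2-SVP, 40.2 kcal/mol at M06-2X/6-311+G(d,p), 36.9 kcal/mol at PBE0-D3(BJ)/def2-TZVP, 40.5 kcal/mol at ωB97X-D/def2-SVP and 40.2 kcal/mol at ωB97M-V/def2-TZVP. The blind forecast of 33.0 kcal/mol for the barrier in electronic energy above the reactant at its lowest located minimum at ωB97M-V/def2-TZVP//B3LYP-D3(BJ)/def2-SVP in the gas phase came out 7.2 kcal/mol too low.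

What has happened to the bonds at the saddle point? Charges are IAO charges and bond orders are Wiberg bond orders in the IAO basis, at B3LYP-D3(BJ)/def2-SVP. The two breaking bonds show a bond order of 0.57 for C6-C1 at the transition state and a bond order of 0.27 for C8-O9. The ring bonds show a bond order of 1.29 for C6-C2, a bond order of 1.45 for C7-C8 and a bond order of 1.43 for C2-C7. The departing unit shows a bond order of 1.52 for O9-C1.

The atoms of that unit can be followed as well. O9 carries -0.34 e on O9 at the reactant end of the path and then -0.43 e on O9 at the transition state. C1 carries 0.51 e on C1 at the reactant end of the path and then 0.53 e on C1 at the transition state.

How far have the two breaking bonds come? C6-C1 has covered 40% of the way to its product bond order, and C8-O9 has covered 70% of the way to its product bond order. Along the path C8-O9 changes before C6-C1, and the path runs in one stage. The step has a synchronicity of 0.72 at the transition state. On average the two breaking bonds stand at 55% of their change in bond order at the transition state. On the place of the saddle point along the path, the blind forecast that the transition state would be central holds: the saddle point is central.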